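What do people mean by "the barrier" when one saddle point can be quoted as several different numbers?

Let's take it slowly, with a single case, and start from the bonds in the reaction as drawn: `[CH3:3][OH:8].COCC[C:5](C)=[O:7]>>[CH2:3]=[O:8].COCC[C@H:5](C)[OH:7]`. H3-C5 and H8-O7 form, while H3-C3 and O8-H8 break. Follow the atoms: H3 moves from C3 to C5, and H8 moves from O8 to O7. On the left C3 and O8 share a single bond and on the right a double bond, so C3-O8 rises to a double bond. C5-O7 drops to a single bond. The methoxyethyl chain on C5 is drawn alike on both sides.

As drawn, from left to right, this step is an uncatalysed transfer of two hydrogens from an alcohol to a carbonyl group.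

Now the open matters, as questions. How high does the saddle point of this step stand above the two separated molecules? What becomes of that height when the structures stay as they are and only the method behind the energy changes? And where does the step end, measured from where it began?

Every number needs its convention stated with it. For this step, what follows is electronic energy at ωB97M-V/def2-TZVP on geometries from B3LYP-D3(BJ)/def2-SVP in the gas phase wherever nothing else is named, with each barrier counted from the separated molecules.

The calculation gives a barrier of 31.5 kcal/mol in electronic energy above the separated molecules at ωB97M-V/def2-TZVP//B3LYP-D3(BJ)/def2-SVP in the gas phase. That is one correct answer, and the words attached to it belong to it.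

Now hold the atoms still, and change only the method that prices them. Keeping the structures of the saddle point and of the minima on both sides as B3LYP-D3(BJ)/def2-SVP gave them, the barrier in electronic energy above the separated molecules in the gas phase is 21.3 kcal/mol at B3LYP-D3(BJ)/def2-SVP, 28.0 kcal/mol at M06-2X/6-31G(d), 29.9 kcal/mol at M06-2X/def2-TZVP, 30.9 kcal/mol at ωB97X-D/def2-TZVP and 31.5 kcal/mol at ωB97M-V/def2-TZVP. Every one of these numbers belongs to one and the same saddle point.

Each can also be read as a shift against the level that produced the geometries. Take them one at a time. Going from B3LYP-D3(BJ)/def2-SVP to M06-2X/6-31G(d)//B3LYP-D3(BJ)/def2-SVP, in electronic energy in the gas phase, raises the barrier, counted from the separated molecules, by 6.7 kcal/mol. Next, going from B3LYP-D3(BJ)/def2-SVP to M06-2X/def2-TZVP//B3LYP-D3(BJ)/def2-SVP, in electronic energy in the gas phase, raises the barrier, counted from the separated molecules, by 8.6 kcal/mol. Then, going from B3LYP-D3(BJ)/def2-SVP to ωB97X-D/def2-TZVP//B3LYP-D3(BJ)/def2-SVP, in electronic energy in the gas phase, raises the barrier, counted from the separated molecules, by 9.6 kcal/mol.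

That leaves the end of the path.

The step carries an 11.0 kcal/mol reaction energy in electronic energy between the minima at the two ends of the path at B3LYP-D3(BJ)/def2-SVP in the gas phase.

The step has a 10.7 kcal/mol reaction energy in electronic energy between the minima at the two ends of the path at ωB97M-V/def2-TZVP//B3LYP-D3(BJ)/def2-SVP in the gas phase.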